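Question: for the addition of `[CH2:3]=[CH:7]/[CH:6]=[CH:5]/OC(C)=O` to `[CH2:1]=[CH:9]C=O` that gives `CC(=O)O[C@@H]1C=CC[C@H](C=O)C1`, how high is the barrier, how long are the two new bonds at the transition state, and where on the path does that transition state lie?

On seeing the structures, the forecaster thought of a single ring closure of a four-carbon chain onto a two-carbon double bond. The forecaster reasoned that the acetoxy oxygen feeds electron density toward the remote chain end C3, and it reasoned that the aldehyde group makes C1 the electrophilic end of the other molecule. To the forecaster, the pairing drawn would be the mismatched one, so the barrier was expected to be somewhat raised against the complementary pairing. On the lengths, the forecaster argued that closing C5-C1 would put negative charge on C9 next to the aldehyde group, while closing C3-C9 would put positive charge where the oxygen could help. The forecaster judged the help from the aldehyde group to weigh more, so C5-C1 should be the shorter contact and C3-C9 the longer one. The forecaster pictured a ring only partly made and a carbon chain only partly shifted, and it concluded that the transition state would be central.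

Now the drawn structures. In the labelled reaction `CC(=O)O/[CH:5]=[CH:6]/[CH:7]=[CH2:3].O=C[CH:9]=[CH2:1]>>CC(=O)O[C@@H:5]1[CH:6]=[CH:7][CH2:3][C@H:9](C=O)[CH2:1]1`, partner A is `[CH2:3]=[CH:7]/[CH:6]=[CH:5]/OC(C)=O`, which bears C3, C5, C6 and C7, and partner B is `[CH2:1]=[CH:9]C=O`, which bears C1 and C9. C3-C9 forms and C5-C1 forms. C7-C6 rises to a double bond, while C3-C7, C6-C5 and C9-C1 each drop to a single bond. At the transition state the reacting atoms form a ring of six atoms, in the endo arrangement with the aldehyde carbonyl group s-cis to the reacting double bond beside it.

Geometry comes next. The optimised saddle point has a single imaginary frequency of 448i cm-1, and it shows C3-C9 measuring 2.41 Å at the transition state. On that contact, the forecast of 2.32 Å for C3-C9 was 0.09 Å too short, which counts as a hit. The other new bond appears as C5-C1 measuring 2.11 Å. The forecast of 2.14 Å for C5-C1 was 0.03 Å too long, which counts as a hit.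

For the height of the climb a convention is needed: what follows is electronic energy at ωB97M-V/def2-TZVP on geometries from B3LYP-D3(BJ)/def2-SVP in the gas phase wherever nothing else is named, with each barrier counted from the separated molecules. On the geometry level itself the calculation finds a 9.1 kcal/mol barrier in electronic energy above the separated molecules at B3LYP-D3(BJ)/def2-SVP in the gas phase. The refined energy yields a 15.8 kcal/mol barrier in electronic energy above the separated molecules at ωB97M-V/def2-TZVP//B3LYP-D3(BJ)/def2-SVP in the gas phase. Set against this value, the blind forecast of 18.5 kcal/mol for the barrier in electronic energy above the separated molecules at ωB97M-V/def2-TZVP//B3LYP-D3(BJ)/def2-SVP in the gas phase was 2.7 kcal/mol too high.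

The remaining part of the question is the place of the saddle point on the path, and here bond orders are Wiberg bond orders in the IAO basis and charges are IAO charges, at B3LYP-D3(BJ)/def2-SVP. By that count C3-C9 has made 27% of its change in bond order at the transition state, and C5-C1 has made 42% of its change in bond order. Over the pair, on average the two forming bonds stand at 34% of their change in bond order. As to position, the blind forecast that the transition state would be central does not hold: this is an early transition state.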